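`COC(=O)[C:5]1=[C:3](N(C)C(C)=O)[N:2](C)[C:6](=[O:9])[C:4]1=[O:10]`

Start with what sits around the reacting atoms. The reactant is a five-membered ring. C6 carries O9 and stands between the ring nitrogen N2, which bears a methyl group, and C4, which carries O10. So the ring holds two adjacent carbonyl groups. C5, next to C4, bears the methyl ester group. C3, joined to C5 by the ring double bond and to N2, carries a second nitrogen with a methyl and an acetyl group.

The step as drawn: `COC(=O)[C:5]1=[C:3](N(C)C(C)=O)[N:2](C)[C:6](=[O:9])[C:4]1=[O:10]>>COC(=O)[C:5](/[C:3](N(C)C(C)=O)=[N:2]/C)=[C:4]=[O:10].[C-:6]#[O+:9]`

The step drawn here, read from left to right, is a loss of carbon monoxide from a pyrrole-2,3-dione to an imidoylketene.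

N2-C6 and C6-C4 break, so C6 leaves with O9 as carbon monoxide. N2-C3 rises to a double bond, C4-C5 rises to a double bond, and C5-C3 drops to a single bond.

The forecaster reasoned that the barrier came from two single bonds to one carbon having to break in a single motion. It thought the adjacent carbonyl pair would make opening the ring cheaper. The forecaster expected conjugation through the ester group and the nitrogen on C3 to help as well. It mistakenly thought that building the triple bond of the departing fragment should still cost activation, though forming that bond in itself releases energy. For the overall energy, the forecaster weighed two ring bonds against the extra bond order in carbon monoxide and the new bonds of the ketene and the imine. It judged that trade to be unfavourable, because a ketene and an imine should be less stable than the amide and ketone they replace.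

The level is ωB97M-V/def2-TZVP//B3LYP-D3(BJ)/def2-SVP in the gas phase and the energies are given in electronic energy, unless something else is named; a barrier is counted from the reactant at its lowest located minimum.

Starting from the bare electronic energy, the saddle point stands at a barrier in electronic energy above the reactant at its lowest located minimum at ωB97M-V/def2-TZVP//B3LYP-D3(BJ)/def2-SVP in the gas phase that comes to 41.4 kcal/mol.

The blind forecast of 37.0 kcal/mol for the barrier in electronic energy above the reactant at its lowest located minimum at ωB97M-V/def2-TZVP//B3LYP-D3(BJ)/def2-SVP in the gas phase came out 4.4 kcal/mol too low.

Now through the kinds of energy, one at a time. Next in line comes a barrier in electronic energy with zero-point energy above the reactant at its lowest located minimum at ωB97M-V/def2-TZVP//B3LYP-D3(BJ)/def2-SVP in the gas phase that comes to 38.0 kcal/mol. The enthalpy entry is a barrier in enthalpy above the reactant at its lowest located minimum at ωB97M-V/def2-TZVP//B3LYP-D3(BJ)/def2-SVP in the gas phase that comes to 38.7 kcal/mol.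

The free energy of activation is the gap in free energy between the saddle point and the reactant, the quantity that goes into the exponent of a rate expression.

With all modes harmonic, the calculation has a barrier in free energy (harmonic, 1 atm) above the reactant at its lowest located minimum at ωB97M-V/def2-TZVP//B3LYP-D3(BJ)/def2-SVP in the gas phase that comes to 37.0 kcal/mol. The low-mode treatment gives a barrier in free energy (low modes after Grimme, 1 atm) above the reactant at its lowest located minimum at ωB97M-V/def2-TZVP//B3LYP-D3(BJ)/def2-SVP in the gas phase that comes to 37.2 kcal/mol. Changing the standard state leaves me with a barrier in free energy (harmonic, 1 M) above the reactant at its lowest located minimum at ωB97M-V/def2-TZVP//B3LYP-D3(BJ)/def2-SVP in the gas phase that comes to 37.0 kcal/mol. Its low-mode partner is a barrier in free energy (low modes after Grimme, 1 M) above the reactant at its lowest located minimum at ωB97M-V/def2-TZVP//B3LYP-D3(BJ)/def2-SVP in the gas phase that comes to 37.2 kcal/mol.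

Then the starting point of the count. Taking the end of the path itself as zero, the saddle point has a barrier in electronic energy above the minimum at the reactant end of the path at ωB97M-V/def2-TZVP//B3LYP-D3(BJ)/def2-SVP in the gas phase that comes to 41.4 kcal/mol.

Last, where the step leads.

The step has a reaction energy in electronic energy between the minima at the two ends of the path at ωB97M-V/def2-TZVP//B3LYP-D3(BJ)/def2-SVP in the gas phase that comes to 23.7 kcal/mol.

The geometry method has a reaction energy in electronic energy between the minima at the two ends of the path at B3LYP-D3(BJ)/def2-SVP in the gas phase that comes to 32.3 kcal/mol.

The calculation also holds a reaction energy in electronic energy between the separate, relaxed molecules of the two sides at ωB97M-V/def2-TZVP//B3LYP-D3(BJ)/def2-SVP in the gas phase that comes to 27.5 kcal/mol.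

The blind forecast of 6.0 kcal/mol for the reaction energy in electronic energy between the separate, relaxed molecules of the two sides at ωB97M-V/def2-TZVP//B3LYP-D3(BJ)/def2-SVP in the gas phase came out 21.5 kcal/mol too low.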